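In `O=[CH:3]CC(O)(O)[CH:2]=[O:1]>>O=[C:3]1CC(O)(O)[CH:2]1[OH:1]`, this step has you make C2-C3 and O1-H3 and break C3-H3. Steps of two public data sets, computed anew, with the same pattern of forming, breaking and order-changing bonds between the same elements make up its class. What is the molecule you start from? Read the reactant along its chain and you count four carbon atoms, with no ring anywhere. It is a dialdehyde with a geminal diol inside the chain. At one end stands C3, an aldehyde carbon: it carries a doubly bonded oxygen, the hydrogen H3 and the methylene group of the chain. At the other end stands C2, an aldehyde carbon too: it carries O1 as its doubly bonded oxygen, a hydrogen of its own and the diol carbon, which bears two hydroxyl groups. The methylene group and the diol carbon link C2 and C3 as drawn, and neither of them has a bond on the list of changes. The oxygen on C3 keeps its double bond as well. Where does H3 go? It leaves C3 and lands on O1, the oxygen at the opposite end of the chain. What happens to O1 itself? C2-O1 drops to a single bond. At the saddle point the reacting atoms C2, C3, H3 and O1 form a ring of four atoms. And what do you get? The product, `O=[C:3]1CC(O)(O)[CH:2]1[OH:1]`, is a cyclobutanone, with a carbocycle of four atoms closed by the new bond between the two former chain ends. C3 is now a ketone carbon, and C2 bears a hydroxyl group made of O1 and the former H3, beside its own hydrogen. On geometries from B3LYP-D3(BJ)/def2-SVP throughout: electronic energies in the gas phase, with barriers from the minimum at the reactant end of the path. At M06-2X/def2-TZVP this step's barrier is 84.3 kcal/mol, at ωB97M-V/def2-TZVP 83.8 kcal/mol: a move by -0.5 kcal/mol. Its class, 95 steps computed alike, has a median of -0.4 kcal/mol for that change, with eight of ten from -1.8 kcal/mol to +0.6 kcal/mol: this step lies inside that span. The class's median move, -0.4 kcal/mol, is small: what counts on a next step of this class computed alike is the allowance: the barrier at M06-2X/def2-TZVP with the median added came within 1.4 kcal/mol of the barrier at ωB97M-V/def2-TZVP in eight of ten or more of these steps. For this step the sum is 83.9 kcal/mol and the barrier at ωB97M-V/def2-TZVP 83.8 kcal/mol: 0.1 kcal/mol apart, within the allowance; taken as it is, the barrier at M06-2X/def2-TZVP misses that at ωB97M-V/def2-TZVP by 0.5 kcal/mol; this step is one of the 95 steps counted.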